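What could the forecaster see, and what was hidden from it? It saw the drawn structures, the bonds that change and the method to be used. It saw no energy, no distance and no bond order. The reactant is `O=C[C@@H](O)C(=O)O`, and it falls apart into `O=C=CO` and `O=CO`. With labels the step is `O=[CH:8][C@@H:9](O)[C:1](=O)[OH:5]>>O=[C:1]=[CH:9]O.O=[CH:8][OH:5]`. The aldehyde carbon C8 and the carboxyl carbon C1 both hang on C9, and the hydroxyl oxygen O5 sits on C1. C8-O5 forms, C9-C8 breaks and C1-O5 breaks. The four atoms O5, C1, C9 and C8 make up the ring of the transition state, and O5 carries its hydrogen in reactant and product alike.

What did the forecaster make of this? The forecaster reasoned that a shift across a ring of four atoms would be costly, since the orbitals could not align well while two sigma bonds were partly broken. It thought that the aldehyde oxygen would make C8 a receptive centre for the incoming oxygen. It expected the hydroxyl group on C9 and the carbonyl group at C1 to steady the nascent ketene as the carbon-carbon bond stretched, but it was probably mistaken about the hydroxyl group, which usually destabilises a ketene. The forecaster judged that this supposed help would still leave a high barrier, because no hydrogen shift would assist the change. On the geometry, the forecaster held that bond making by the oxygen would drive the process, so that O5 should already stand near C8. It expected the carbon-carbon bond to be stretched beyond its midpoint but short of the separation in the products. The forecaster concluded that the transition state would be central, with the forming and breaking coordinates advanced to a like degree.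

What has to be known to begin with? The distances in the ring. At the start the calculation gives a C9-C8 distance of 1.54 Å at the reactant end of the path and a C1-O5 distance of 1.34 Å. At the saddle point it finds 1.61 Å for C8-O5 and 2.18 Å for C9-C8 and 1.71 Å for C1-O5 at the transition state. The new bond ends with a C8-O5 distance of 1.35 Å at the product end of the path.

How far has each bond gone in its bonding, as distinct from its length? A convention is needed here: the charges are IAO charges and the bond orders are of Wiberg's kind, in the IAO basis, at B3LYP-D3(BJ)/def2-SVP. By that count, C8-O5 stands at 56% of its change in bond order at the transition state, C9-C8 stands at 67% of its change in bond order, and C1-O5 stands at 54% of its change in bond order. Over the set, the three forming and breaking bonds have made 59% of their change in bond order on average. The fourth edge of the ring, between C9 and C1, shows a C9-C1 bond order of 1.29. As for the course of the path, the path runs in one stage.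

How high is the climb? The convention for energies comes in now: the level is ωB97M-V/def2-TZVP//B3LYP-D3(BJ)/def2-SVP in the gas phase and the energies are given in electronic energy, unless something else is named; a barrier is counted from the minimum at the reactant end of the path. The calculation gives a 68.3 kcal/mol barrier in electronic energy above the minimum at the reactant end of the path at ωB97M-V/def2-TZVP//B3LYP-D3(BJ)/def2-SVP in the gas phase. For the far side it gives a reaction energy of 31.9 kcal/mol in electronic energy between the minima at the two ends of the path at ωB97M-V/def2-TZVP//B3LYP-D3(BJ)/def2-SVP in the gas phase.

Now the guesses, one at a time. On the height: the blind forecast of 58.0 kcal/mol for the barrier in electronic energy above the minimum at the reactant end of the path at ωB97M-V/def2-TZVP//B3LYP-D3(BJ)/def2-SVP in the gas phase came out 10.3 kcal/mol too low. On the new carbon-oxygen bond: the blind forecast of 1.80 Å for C8-O5 at the transition state came out 0.19 Å too long. On the carbon-carbon bond that goes: the forecast of 2.05 Å for C9-C8 came out 0.13 Å too short, which counts as a hit. On the place of the saddle point along the path: the blind forecast that the transition state would be central holds: this is a central transition state.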